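Let me look at what is drawn. The reactant is `CC(C)(C)/[CH:5]=[CH:9]/[O:1][CH2:7]/[CH:4]=[CH:8]/C`. A tert-butyl group sits on C5. A methyl group sits on C8. I walk along the chain. C5 is double-bonded to C9, C9 carries O1, O1 carries the methylene carbon C7, C7 is joined to C4, and C4 is double-bonded to C8. So the chain C5, C9, O1, C7, C4, C8 is six atoms long, with a double bond at each end. Both double bonds are drawn trans. Each outer atom of the chain carries one substituent, and I note that now.

Next, the bonds. I join the two ends of the chain: C5-C8 forms. O1-C7 breaks. C9-O1 rises to a double bond, and C7-C4 rises to a double bond. C5-C9 drops to a single bond, and C4-C8 drops to a single bond. The whole change is `CC(C)(C)/[CH:5]=[CH:9]/[O:1][CH2:7]/[CH:4]=[CH:8]/C>>CC(C)(C)[C@@H:5]([C@H:8](C)[CH:4]=[CH2:7])[CH:9]=[O:1]`. The tert-butyl group stays on C5 and the methyl group stays on C8. C9 ends as an aldehyde carbon, and C4 and C7 end as a vinyl group on C8. C5 and C8 each carry four different groups in the product, so two stereocentres appear.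

Where is the fork, then? It lies in no bond. Both paths change the same six bonds, and on each path the reacting atoms form a ring of six atoms at the transition state. The paths go by their shapes. The boat path gives `[CH2:7]=[CH:4][C@H:8](C)[C@@H:5]([CH:9]=[O:1])C(C)(C)C`. The chair path gives `[CH2:7]=[CH:4][C@@H:8](C)[C@@H:5]([CH:9]=[O:1])C(C)(C)C`. I compare the two drawings, and they differ in configuration at C8.

What should the two shapes do to the barrier? The forecaster reasoned that the chair would leave the tert-butyl group and the methyl group pointing outward into open space. It reasoned that the partial bonds would stay staggered in the chair. The forecaster expected that the boat would bring the tert-butyl group close to the hydrogens and the methyl group across the ring. It thought that eclipsing at C9 and C4 would come on top of that in the boat. The forecaster argued that the chair's own preference and the tert-butyl group would both widen the gap between the paths. The forecaster expected that the chair path would have the lower barrier. It also guessed a size for that gap.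

The level is ωB97M-V/def2-TZVP//B3LYP-D3(BJ)/def2-SVP in the gas phase and the energies are given in electronic energy, unless something else is named; a barrier is counted from the reactant at its lowest located minimum. On the order of the two paths, the blind forecast that the chair path would have the lower barrier holds: the barrier in electronic energy above the reactant at its lowest located minimum at ωB97M-V/def2-TZVP//B3LYP-D3(BJ)/def2-SVP in the gas phase on the chair path, 35.9 kcal/mol, is lower than that on the boat path, 40.3 kcal/mol. The blind forecast of 4.0 kcal/mol for the gap by which the chair path would lie below the other, both barriers taken in electronic energy above the reactant at its lowest located minimum at ωB97M-V/def2-TZVP//B3LYP-D3(BJ)/def2-SVP in the gas phase, came out 0.4 kcal/mol too small, which counts as a hit. The chair path is favoured over the boat path, of the paths computed, and the barrier in electronic energy above the reactant at its lowest located minimum at ωB97M-V/def2-TZVP//B3LYP-D3(BJ)/def2-SVP in the gas phase of the boat path lies 4.4 kcal/mol above that of the chair path.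

Now I want to look inside the two transition states. Bond orders are Wiberg bond orders in the IAO basis and charges are IAO charges, at B3LYP-D3(BJ)/def2-SVP. The transition state is central in both paths. I take the boat now, and O1-C7 is the bond I watch. O1-C7 has covered 69% of the way to its product bond order at the boat transition state, and O1-C7 is further along than C5-C8 at the boat transition state. I move to the chair and watch the same bond. O1-C7 has covered 63% of the way to its product bond order at the chair transition state, and O1-C7 is further along than C5-C8 at the chair transition state. Setting the two saddle points side by side, the share of its change in bond order that O1-C7 has made at the boat transition state, 69%, is larger than that at the chair transition state, 63%.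

What about the forming bond and the charges on the reacting atoms? I check those next. The two paths are about the same in the share of its change in bond order that C5-C8 has made, the charge on C5, the charge on O1, the charge on C7 and the charge on C8, all at the transition state.

Now the two products, the ends of the two paths. The reaction energy in electronic energy between the separate, relaxed molecules of the two sides at ωB97M-V/def2-TZVP//B3LYP-D3(BJ)/def2-SVP in the gas phase on the chair path, -12.1 kcal/mol, and that on the boat path, -12.0 kcal/mol, are about the same.

I turn back to the barriers for one last check. The barrier in electronic energy above the reactant at its lowest located minimum at B3LYP-D3(BJ)/def2-SVP in the gas phase on the boat path, 33.2 kcal/mol, is higher than that on the chair path, 30.1 kcal/mol.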